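Student: I have this step, `C[SiH:7](C)[CH2:4]/[CH:9]=[CH:2]/c1cccc(F)c1>>C[SiH:7](C)[C@H:2](c1cccc(F)c1)[CH:9]=[CH2:4]`, and I would like to think it through from the structures; can you walk me through it?

Tutor: Where does silicon stand at the saddle point: closer to the carbon it leaves, or to the carbon it is going to? Start with the structures. As drawn, from left to right, this step is a 1,3-silyl shift of an allylsilane. On the left, Si7 carries two methyl groups and a hydrogen and is bonded to the methylene carbon C4. C4 is joined to C9, and C9 is double-bonded to C2, which bears the fluorophenyl ring. On the right, Si7 sits on C2, and C4 and C9 form a vinyl group at the end of the chain. So Si7-C2 forms and Si7-C4 breaks. C4-C9 rises to a double bond, and C9-C2 drops to a single bond.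

Now your question about silicon. Si7-C2 at the transition state, 2.40 Å, is shorter than Si7-C4, 2.47 Å. For scale, the two ends of the path show an Si7-C4 distance of 1.91 Å at the reactant end of the path and an Si7-C2 distance of 1.93 Å at the product end of the path.

To follow the bonds themselves, note that the charges are IAO charges and the bond orders are of Wiberg's kind, in the IAO basis, at B3LYP-D3(BJ)/def2-SVP. How far has each one come? Si7-C2 has made 26% of its change in bond order at the transition state, while Si7-C4 has made 82% of its change in bond order. Along the path Si7-C2 lags behind Si7-C4. The two carbon-carbon bonds of the allyl unit show C4-C9 with a bond order of 1.35 at the transition state and C9-C2 with a bond order of 1.22. Where does the saddle point lie between the two ends? On average the two forming and breaking bonds stand at 54% of their change in bond order, and the saddle point is central. Is there an intermediate to look for? In the calculation, the path runs in one stage.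

What happens to the charge on the carbon that receives silicon? C2 carries -0.16 e on C2 at the reactant end of the path and then -0.27 e on C2 at the transition state.

How high is the climb? Unless something else is named, an energy here is a free energy (harmonic, 1 M) at ωB97M-V/def2-TZVP on geometries from B3LYP-D3(BJ)/def2-SVP in the gas phase, and a barrier is counted from the minimum at the reactant end of the path. The calculation gives a barrier in free energy (harmonic, 1 M) above the minimum at the reactant end of the path at ωB97M-V/def2-TZVP//B3LYP-D3(BJ)/def2-SVP in the gas phase that comes to 47.4 kcal/mol.

And where does the step end? It closes with a reaction energy in free energy (harmonic, 1 M) between the minima at the two ends of the path at ωB97M-V/def2-TZVP//B3LYP-D3(BJ)/def2-SVP in the gas phase that comes to 4.2 kcal/mol.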